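I begin with what the forecaster had. It saw the structures, the bonds that change, the level and the medium. It saw no number of the calculation. I read the same drawing: `C[C:9](C)=[S+:7][O-:3].CC(C)[C:5]#[C:2]C>>CC(C)[C:5]1=[C:2](C)[C:9](C)(C)[S:7][O:3]1`. As drawn, from left to right, this step is a 1,3-dipolar cycloaddition of a sulfine (a thiocarbonyl oxide) to an alkyne. Partner A is `C[C:9](C)=[S+:7][O-:3]`, which bears O3, S7 and C9, and partner B is `C[C:2]#[C:5]C(C)C`, which bears C2 and C5.

I take the atoms in turn. C9 carries two methyl groups and a double bond to S7. S7 carries the formal plus charge, and O3 carries the formal minus charge. C2 and C5 share the triple bond. C2 bears a methyl group, and C5 bears an isopropyl group. C9-C2 and O3-C5 form. That closes a ring of five atoms: O3, S7, C9, C2 and C5. C9-S7 drops to a single bond. C2-C5 remains in the ring as a double bond.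

I follow the forecaster's reasoning now, one step at a time. The forecaster judged both partners to be unactivated, with only alkyl groups on them. It expected a large frontier gap from that. It expected the stiff alkyne to pay a distortion cost for bending. It also expected the two methyl groups on C9 to obstruct the approach of C2. The forecaster concluded that the barrier should carry all of these costs.

I turn to its lengths. The forecaster reasoned that C9 would be the softer, more nucleophilic terminus, but it was probably mistaken about the nucleophilic end, which in a sulfine is usually the oxygen. On its own premise, it expected O3 to be the harder end, with a lower orbital coefficient. C9-C2 should then be more advanced than O3-C5. The forecaster thought the methyl groups on C9 would temper that difference. It assumed both forming bonds would stand roughly midway. It concluded that the transition state should be central.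

Now I go to the calculation, and I take the geometry before any energy. The path runs in one stage. The saddle point shows a single imaginary frequency of 414i cm-1. I want the motion in that mode too. Of the stretching of the two forming bonds in the imaginary mode, C9-C2 makes up 62%.

The carbon-carbon contact comes up now. The optimised structure has C9-C2 measuring 2.26 Å at the transition state. The forecast of 2.25 Å for C9-C2 came out 0.01 Å too short, which counts as a hit.

For the carbon-oxygen contact I find O3-C5 measuring 2.16 Å. The forecast of 2.40 Å for O3-C5 came out 0.24 Å too long.

Where do these contacts finish? I find C9-C2 measuring 1.53 Å at the product end of the path and O3-C5 measuring 1.37 Å.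

I leave the lengths and ask how much of each bond exists at the saddle point. Charges are IAO charges and bond orders are Wiberg bond orders in the IAO basis, at B3LYP-D3(BJ)/def2-SVP. The saddle point carries C9-C2 with a bond order of 0.33 at the transition state and O3-C5 with a bond order of 0.28. C9-C2 has covered 34% of the way to its product bond order, and O3-C5 has covered 27% of the way to its product bond order. On average the two forming bonds stand at 30% of their change in bond order. The blind forecast that the transition state would be central does not hold: this is an early transition state.

Among the bonds already present I read C9-S7 with a bond order of 1.29 at the transition state, C2-C5 with a bond order of 2.40 and S7-O3 with a bond order of 1.13.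

Does charge move between the partners? Partner A has taken up 0.06 e of charge at the transition state, and partner B has given up 0.06 e of charge at the transition state. At the oxygen terminus I read a charge of -0.81 e on O3 at the reactant end of the path, then a charge of -0.72 e on O3 at the transition state. At the alkyne carbon that meets it I read a charge of -0.06 e on C5 at the reactant end of the path, then a charge of 0.04 e on C5 at the transition state. Among the frontier orbitals, the gap from the HOMO of partner A to the LUMO of partner B at B3LYP-D3(BJ)/def2-SVP, 7.6 eV, is larger than the gap from the HOMO of partner B to the LUMO of partner A at B3LYP-D3(BJ)/def2-SVP, 5.0 eV.

Energy comes next, and I fix the terms for it. Barriers are counted from the separated molecules; unless something else is named they are given in electronic energy, in the gas phase, at ωB97M-V/def2-TZVP//B3LYP-D3(BJ)/def2-SVP. Reaching the saddle-point geometry takes 15.8 kcal/mol of electronic energy to distort partner A into its transition-state shape at B3LYP-D3(BJ)/def2-SVP in the gas phase. The alkyne side takes 13.5 kcal/mol of electronic energy to distort partner B into its transition-state shape at B3LYP-D3(BJ)/def2-SVP in the gas phase. Against those costs stands an electronic interaction energy of -14.7 kcal/mol between the two distorted partners at the transition state at B3LYP-D3(BJ)/def2-SVP in the gas phase.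

I look at the two ends of the step. Between them lies a reaction energy in electronic energy between the separate, relaxed molecules of the two sides at ωB97M-V/def2-TZVP//B3LYP-D3(BJ)/def2-SVP in the gas phase that comes to -46.5 kcal/mol.

One question remains: how high is the saddle point? Keeping the structures of the saddle point and of the minima on both sides as B3LYP-D3(BJ)/def2-SVP gave them, the barrier in electronic energy above the separated molecules in the gas phase is 14.7 kcal/mol at B3LYP-D3(BJ)/def2-SVP, 22.3 kcal/mol at ωB97X-D/6-311+G(d,p), 20.0 kcal/mol at ωB97X-D/def2-SVP, 28.2 kcal/mol at ωB97X-D/def2-TZVP and 24.9 kcal/mol at ωB97M-V/def2-TZVP. The blind forecast of 22.0 kcal/mol for the barrier in electronic energy above the separated molecules at ωB97M-V/def2-TZVP//B3LYP-D3(BJ)/def2-SVP in the gas phase came out 2.9 kcal/mol too low.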